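Student: Which bonds change in this aminimide when its amine leaves, and what stands at the reacting atoms?

Tutor: Start with the groups on the reacting atoms, as drawn: `C[N+:6](C)(C)[N-:7][C:3](=[O:1])[CH2:9]C#N>>C[N:6](C)C.N#C[CH2:9][N:7]=[C:3]=[O:1]`. The step drawn here, read from left to right, is a Curtius-type rearrangement of an N-acyl aminimide, the carbon group passing from the acyl carbon to nitrogen as the tertiary amine leaves. In the reactant, N6 carries the formal positive charge and three methyl groups, and it is bonded to N7, which carries the formal negative charge. N7 has one further partner, the acyl carbon C3. C3 is double-bonded to O1 and single-bonded to C9. C9 is a methylene carbon with two hydrogens, and its remaining bond goes to the cyano group. Two bonds break and one forms. N7-N6 breaks, and N6 comes away with its three methyl groups as the neutral amine. C9-C3 breaks. C9-N7 forms. C3-N7 rises to a double bond. The second product is a neutral isocyanate, in which C9 and its cyano group stand on N7.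

The structures are the gas-phase ones throughout, and a solvent model is laid on them in single-point calculations; the barriers told here are electronic energies, all at B3LYP-D3(BJ)/def2-SVP; barriers are heights above the reactant at its lowest located minimum. This step's barrier stands at 42.1 kcal/mol in a conductor-like polarizable continuum model of acetonitrile and at 41.9 kcal/mol in the SMD (solvation model based on density) continuum model of acetonitrile; the shift with the change of model is -0.2 kcal/mol. Among the steps counted for the class, 33 in all, the barrier shifts by a median of -0.3 kcal/mol, in eight of ten steps by -0.4 kcal/mol to -0.1 kcal/mol; this step, itself counted, lies within that span. When a further step of the class is taken up, the class's rule gives that step's barrier in the SMD model of acetonitrile as the one in the conductor-like model of acetonitrile less 0.3 kcal/mol, the margin being 0.2 kcal/mol, the farthest that the span runs from its median; that margin is on the change of model alone; at 0.2 kcal/mol the margin is over half of the median's 0.3 kcal/mol: the rule says which way the barrier shifts rather than how far. Taking this step as the case, 42.1 kcal/mol less 0.3 kcal/mol is 41.8 kcal/mol, and the calculation in the SMD model of acetonitrile has 41.9 kcal/mol, a distance of 0.1 kcal/mol, inside the margin; the barrier in the conductor-like model of acetonitrile, left as it is, lies 0.2 kcal/mol from the value computed in the SMD model of acetonitrile.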